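How much does the barrier of this step depend on the level of theory?

Let us begin with the ring of atoms in which the bonds change, a ring of five reacting atoms at the saddle point of this reaction: `CC(=O)[C:3]#[N+:9][O-:1].C[C:4]#[C:8]Br>>CC(=O)[c:3]1[n:9][o:1][c:4](C)[c:8]1Br`. Trace that ring with your finger: C3 to N9, N9 to O1, O1 to C4, C4 to C8, and C8 back to C3. Three of these links are already drawn on the left. In `CC(=O)[C:3]#[N+:9][O-:1]`, C3 carries the acetyl group and has a triple bond to N9, which bears a positive formal charge, while O1 bears a negative one. In `C[C:4]#[C:8]Br`, a triple bond joins C4, which carries the methyl group, to C8, which carries the bromine. The two missing links are the new bonds: C3-C8 forms and O1-C4 forms. C3-N9 and C8-C4 are triple bonds on the left and ring bonds on the right, in `CC(=O)c1noc(C)c1Br`. As drawn, from left to right, this step is a 1,3-dipolar cycloaddition of a nitrile oxide to an alkyne.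

The saddle point and the minima on both sides were optimised at B3LYP-D3(BJ)/def2-SVP, and every other level here is a single point on those geometries. That leaves three questions for you. How high is the barrier at the level of the geometries? What do the other levels give on the same structures? And what becomes of the reaction energy?

What follows is electronic energy at B3LYP-D3(BJ)/def2-SVP in the gas phase wherever nothing else is named, with each barrier counted from the separated molecules. For the level of the geometries, this step has an 11.9 kcal/mol barrier in electronic energy above the separated molecules at B3LYP-D3(BJ)/def2-SVP in the gas phase. Now take the basis sets, with one functional kept. One single point gives a 9.6 kcal/mol barrier in electronic energy above the separated molecules at B3LYP-D3(BJ)/6-31G(d)//B3LYP-D3(BJ)/def2-SVP in the gas phase. A second single point gives a 14.0 kcal/mol barrier in electronic energy above the separated molecules at B3LYP-D3(BJ)/def2-TZVP//B3LYP-D3(BJ)/def2-SVP in the gas phase. Then the functional changes while that basis set stays. This last single point gives a 16.1 kcal/mol barrier in electronic energy above the separated molecules at ωB97M-V/def2-TZVP//B3LYP-D3(BJ)/def2-SVP in the gas phase.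

Now look at the two ends of the step, the separated reactants and the product. Here the calculation has a reaction energy of -85.1 kcal/mol in electronic energy between the separate, relaxed molecules of the two sides at B3LYP-D3(BJ)/def2-SVP in the gas phase. The single points, in the same order, give a reaction energy of -89.6 kcal/mol in electronic energy between the separate, relaxed molecules of the two sides at B3LYP-D3(BJ)/6-31G(d)//B3LYP-D3(BJ)/def2-SVP in the gas phase and a reaction energy of -79.8 kcal/mol in electronic energy between the separate, relaxed molecules of the two sides at B3LYP-D3(BJ)/def2-TZVP//B3LYP-D3(BJ)/def2-SVP in the gas phase. The remaining one gives a reaction energy of -89.9 kcal/mol in electronic energy between the separate, relaxed molecules of the two sides at ωB97M-V/def2-TZVP//B3LYP-D3(BJ)/def2-SVP in the gas phase.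

Back to your question, then, and to the barrier alone. Hold each single point against the level of the geometries, in the order we used before. For the basis set we took up first, in electronic energy in the gas phase, the change from B3LYP-D3(BJ)/def2-SVP to B3LYP-D3(BJ)/6-31G(d)//B3LYP-D3(BJ)/def2-SVP lowers the barrier, counted from the separated molecules, by 2.4 kcal/mol. For the second basis set, in electronic energy in the gas phase, the change from B3LYP-D3(BJ)/def2-SVP to B3LYP-D3(BJ)/def2-TZVP//B3LYP-D3(BJ)/def2-SVP raises the barrier, counted from the separated molecules, by 2.0 kcal/mol. For the final single point, in electronic energy in the gas phase, the change from B3LYP-D3(BJ)/def2-SVP to ωB97M-V/def2-TZVP//B3LYP-D3(BJ)/def2-SVP raises the barrier, counted from the separated molecules, by 4.1 kcal/mol.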